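Student: How high is the barrier of this step, and how much does that number differ from one level of theory to another?

Tutor: Let us begin with the drawing: `Br[C:7]([CH:5]=[CH2:1])=[CH2:8].C/[N:9]=[CH:4]/c1cccc([N+](=O)[O-])c1>>C[N:9]1[CH2:8][C:7](Br)=[CH:5][CH2:1][C@H:4]1c1cccc([N+](=O)[O-])c1`. On the left, the four carbons C1, C5, C7 and C8 form a chain. The bromine sits on C7, an inner carbon next to the end carbon C8, while the other end, C1, carries only hydrogens. In the second molecule, the nitrogen N9 carries a methyl group, and C4 carries a benzene ring with a nitro group. Two bonds form, C1-C4 and C8-N9, and they close a ring of six atoms in the product. C5-C7 rises to a double bond, while C1-C5, C7-C8 and C4-N9 each drop to a single bond. The bromine stays on C7.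

The step drawn here, read from left to right, is a hetero-Diels-Alder reaction of a diene with a heterodienophile.

The saddle point and the minima on both sides were optimised at B3LYP-D3(BJ)/def2-SVP in gas phase. At that saddle point the reacting atoms form a ring of six atoms, and its shape is exo. Two questions are now open. How high does the saddle point stand above the separated molecules? And what do other levels give as single points on those optimised structures?

From here on, energies are given in electronic energy at B3LYP-D3(BJ)/def2-SVP in the gas phase and a barrier is counted from the separated molecules, unless something else is named. For the level of the optimisation, the calculation finds a 14.4 kcal/mol barrier in electronic energy above the separated molecules at B3LYP-D3(BJ)/def2-SVP in the gas phase. The step as a whole has a reaction energy that comes to -31.7 kcal/mol in electronic energy between the separate, relaxed molecules of the two sides at B3LYP-D3(BJ)/def2-SVP in the gas phase.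

Now take single points on each of those structures. The first route yields a 17.9 kcal/mol barrier in electronic energy above the separated molecules at M06-2X/6-31G(d)//B3LYP-D3(BJ)/def2-SVP in the gas phase. For the step as a whole, it yields a reaction energy that comes to -36.4 kcal/mol in electronic energy between the separate, relaxed molecules of the two sides at M06-2X/6-31G(d)//B3LYP-D3(BJ)/def2-SVP in the gas phase. Set that barrier beside the one we started from. From B3LYP-D3(BJ)/def2-SVP to M06-2X/6-31G(d)//B3LYP-D3(BJ)/def2-SVP the barrier, counted from the separated molecules, rises by 3.5 kcal/mol; both barriers are in electronic energy in the gas phase.

One further route remains, again as single points. Here the saddle point comes out with a 22.0 kcal/mol barrier in electronic energy above the separated molecules at ωB97M-V/def2-TZVP//B3LYP-D3(BJ)/def2-SVP in the gas phase. The two sides of the step are separated by a reaction energy that comes to -32.4 kcal/mol in electronic energy between the separate, relaxed molecules of the two sides at ωB97M-V/def2-TZVP//B3LYP-D3(BJ)/def2-SVP in the gas phase. One comparison remains, again against the level of the optimisation. From B3LYP-D3(BJ)/def2-SVP to ωB97M-V/def2-TZVP//B3LYP-D3(BJ)/def2-SVP the barrier, counted from the separated molecules, rises by 7.6 kcal/mol; both barriers are in electronic energy in the gas phase.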